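The groups on and next to the reacting atoms can be read straight from the drawn reaction, `O=c1o[cH:6][cH:7][cH:1][c:9]1Cl.c1coc([C:3]#[CH:4])n1>>O=C1O[C@H:6]2[CH:7]=[CH:1][C@:9]1(Cl)[C:3](c1ncco1)=[CH:4]2`. As drawn, from left to right, this step is a Diels-Alder reaction of a 2-pyrone with an alkyne. The left side holds two molecules. The first is a chloropyrone, a six-membered unsaturated lactone: its chlorine stands on C9, the ring carbon next to the carbonyl carbon, and its other reacting carbon, C6, carries a hydrogen and the ring oxygen. The second is a terminal alkyne: C3 carries an oxazole ring through the ring carbon that lies between nitrogen and oxygen, and C4 carries a hydrogen. The right side holds one molecule, `O=C1O[C@H:6]2[CH:7]=[CH:1][C@:9]1(Cl)[C:3](c1ncco1)=[CH:4]2`. Two bonds are new on the product side, C9-C3 and C6-C4, and none of the drawn bonds is gone. C9-C3 joins the chlorine-bearing carbon to the oxazole-bearing carbon; C6-C4 joins the oxygen-bearing carbon to the hydrogen-bearing end of the alkyne. Among the pyrone carbons, C1-C7 rises to a double bond, while C9-C1 and C7-C6 drop to single bonds. C3-C4 drops to a double bond. In the product, C6 and C9 are the bridgeheads of a bridged lactone and are drawn as stereocentres, with chlorine on the bridgehead C9 and the oxazole ring on the alkene carbon C3. Both reaction energies are differences between the separate, relaxed molecules of the two sides, product side less reactant side; throughout this class two molecules become one; energies, geometries and harmonic frequencies alike come from B3LYP-D3(BJ)/def2-SVP, gas phase. This step's reaction energy: -35.9 kcal/mol in electronic energy, -32.3 kcal/mol with zero-point energy; the correction is +3.6 kcal/mol. Every vibration keeps some energy even at absolute zero, its zero-point energy; where two molecules join, part of their translation and rotation turns into new vibrations, which add to the product side's zero-point energy. For the 22,029 computed steps of whatever class in which two molecules become one, the largest with 28 non-hydrogen atoms, the median correction is +4.5 kcal/mol, four in five from +3.4 kcal/mol to +5.6 kcal/mol; for a similar step of a class not counted here: add 4.5 kcal/mol to its electronic reaction energy; margin 1.1 kcal/mol. That margin comes from the classes counted, most of them cycloadditions, and holds less often outside them. In this class by itself 389 steps are counted: a median correction of +4.1 kcal/mol, with four in five from +3.7 kcal/mol to +4.6 kcal/mol; the step told here stands under that range. The finer rule puts the reaction energy with zero-point energy of a further step of the class at its electronic reaction energy plus 4.1 kcal/mol, margin 0.5 kcal/mol, as far as that range reaches from the median; what the margin covers is the correction's spread, not the error of a reaction energy. Worked on this step, the rule by the count of molecules gives -31.4 kcal/mol; computed: -32.3 kcal/mol; 0.9 kcal/mol apart, inside the count's margin of 1.1 kcal/mol. The class's rule yields -35.9 kcal/mol plus 4.1 kcal/mol, that is -31.8 kcal/mol, and leaves 0.5 kcal/mol to the computed -32.3 kcal/mol: inside the class's margin of 0.5 kcal/mol; here the class's rule comes nearer; since the class's margin is the longer side of the class's range, a step beyond the end nearer the median can still lie inside that margin.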